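Take `C/[C:6](=[CH:1]/[C:2](c1ccc(F)cc1)=[O:8])[O:5][CH:4]=O>>C[C:6](/[CH:1]=[C:2](/c1ccc(F)cc1)[O:8][CH:4]=O)=[O:5]`: how high is the climb here, and what does the transition state look like?

Seeing just these structures, the forecaster pictured a cyclic transition state with C4 sitting between O5 and O8. Let us read the drawing slowly, to see what that picture asks of the atoms. On the left, the formyl group stands on O5, and O5 is joined to C6. C6 carries the methyl group and a double bond to C1. C1 is joined to C2, and C2 carries the fluorinated aryl ring and a double bond to O8. On the right, the formyl group stands on O8. The new bond is O8-C4, and O5-C4 is lost. The double bonds move as well: C2-C1 rises to a double bond, C6-O5 rises to a double bond, O8-C2 drops to a single bond and C1-C6 drops to a single bond. Notice that the two oxygens trade roles: the carbonyl oxygen on the left becomes the ester oxygen on the right, and the ester oxygen becomes a ketone oxygen beside the methyl group.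

As drawn, from left to right, this step is a 1,5-shift of an acyl group between the two oxygens of an enol ester of a 1,3-dicarbonyl compound.

Here is how the forecast went on from that first picture. The forecaster reasoned that the conjugated chain would hold the atoms from O5 round to O8 within reach of each other. The forecaster thought that C4 would be bonded briefly to both oxygens, and it reasoned that the lone hydrogen on C4 would leave room for that. The forecaster assumed that a shift of this kind would demand reorganization across the chain, and it judged the barrier by that cost. The forecaster argued that the two ends would lie close in energy; it reasoned that the aryl ring would be conjugated with a ketone carbonyl on the left and with the enol ester double bond on the right. From that balance the forecaster inferred a transition state in the middle of the path. It expected both partial carbon-oxygen bonds to be stretched past a normal single bond, and it expected O5-C4 to be marginally longer than O8-C4.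

Now to the calculation, one bond at a time. The breaking bond starts out with an O5-C4 distance of 1.37 Å at the reactant end of the path. The optimised structure then has an O5-C4 distance of 1.68 Å at the transition state. The forecast of 1.92 Å for O5-C4 came out 0.24 Å too long.

The forming bond is best read from the other end: the calculation ends it at an O8-C4 distance of 1.37 Å at the product end of the path and passes through an O8-C4 distance of 1.67 Å at the transition state on the way. The forecast of 1.89 Å for O8-C4 came out 0.22 Å too long. Side by side, O8-C4 at the transition state, 1.67 Å, and O5-C4, 1.68 Å, are about the same.

Distances give one part of the answer, and bond orders give another. For those, the bond orders are of Wiberg's kind, in the IAO basis and the charges are IAO charges, at B3LYP-D3(BJ)/def2-SVP. C4 is bound to the two oxygens with a bond order of 0.54 for O8-C4 at the transition state and a bond order of 0.53 for O5-C4. Along the chain the calculation has a bond order of 1.34 for C2-C1 and a bond order of 1.36 for C1-C6. Toward the oxygens the same structure has a bond order of 1.38 for C6-O5 and a bond order of 1.34 for O8-C2.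

The charges belong here too. O8 carries a charge of -0.44 e on O8 at the reactant end of the path beside a charge of -0.37 e on O8 at the transition state. O5 carries a charge of -0.32 e on O5 at the reactant end of the path beside a charge of -0.37 e on O5 at the transition state. C4 carries a charge of 0.42 e on C4 at the reactant end of the path beside a charge of 0.42 e on C4 at the transition state.

How far has each bond come? O8-C4 has made 54% of its change in bond order, and O5-C4 has made 49% of its change in bond order. The two forming and breaking bonds have made 51% of their change in bond order on average. At the transition state, O8-C4 and O5-C4 are about equally far along. The blind forecast that the transition state would be central holds: this is a central transition state.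

That leaves the height of the step. Here the level is ωB97M-V/def2-TZVP//B3LYP-D3(BJ)/def2-SVP in the gas phase, energies are told in free energy (harmonic, 1 M) and a barrier is measured from the minimum at the reactant end of the path, save where something else is named. The medium is the next thing to test. Going from the gas phase to the SMD (solvation model based on density) continuum model of acetonitrile at B3LYP-D3(BJ)/def2-SVP, in electronic energy, moves the barrier, counted from the reactant at its lowest located minimum, by 0.4 kcal/mol: the two values count as about the same. The other solvent gives a like test. Going from the gas phase to the SMD (solvation model based on density) continuum model of toluene at B3LYP-D3(BJ)/def2-SVP, in electronic energy, moves the barrier, counted from the reactant at its lowest located minimum, by 0.4 kcal/mol: the two values count as about the same.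

Now the height itself. On the geometries optimised at B3LYP-D3(BJ)/def2-SVP, the saddle point's and those of the minima on both sides, the barrier in free energy (harmonic, 1 M) above the minimum at the reactant end of the path in the gas phase comes to 11.5 kcal/mol at B3LYP-D3(BJ)/def2-SVP, 10.9 kcal/mol at B3LYP-D3(BJ)/6-31G(d), 10.6 kcal/mol at PBE0-D3(BJ)/def2-SVP, 9.7 kcal/mol at PBE0-D3(BJ)/def2-TZVP and 12.7 kcal/mol at ωB97M-V/def2-TZVP. The blind forecast of 27.0 kcal/mol for the barrier in free energy (harmonic, 1 M) above the minimum at the reactant end of the path at ωB97M-V/def2-TZVP//B3LYP-D3(BJ)/def2-SVP in the gas phase came out 14.3 kcal/mol too high.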